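The reactant `C[O:3][C@H:7](C)[C@@:2](C)(N)[CH:1](C)C` carries its methoxy oxygen O3 on C7, a carbon that also bears a methyl group and a hydrogen. Next to it stands C2, which bears a methyl group, an amino group and the isopropyl carbon C1. In the product `C[O:3][C@@:2](C)(N)[C@H:7](C)[CH:1](C)C` the two groups have changed places: O3 is bonded to C2 and C1 is bonded to C7.

Which bonds must change? C7-O3 breaks and C2-C1 breaks; C2-O3 forms and C7-C1 forms. The carbon-carbon bond that joins C7 and C2 is drawn single on both sides. The reacting atoms C1, C2, O3 and C7 form a ring of four atoms at the transition state.

What would one expect from the structures alone? The forecaster reasoned that an oxygen with lone pairs could bridge two carbons cheaply, whereas a saturated carbon would bridge only at real cost. It reasoned that the amino group on C2 would steady positive character there as the isopropyl group loosens, so that O3 would swing over and bond to C2 before it lets go of C7. The forecaster pictured a path in two stages through one saddle, with oxygen bridging and alkyl loosening expected in the first part and alkyl migration expected in the second. The forecaster judged reactant and product to be alike in constitution, so the transition state should be central. The barrier was expected to reflect the price of stretching a carbon-carbon bond and of a bridged alkyl group, which the forecaster thought would be offset only in part by nitrogen and oxygen.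

Two conventions are needed for the walk along the path. For the energies, what follows is electronic energy at B3LYP-D3(BJ)/def2-SVP in the gas phase wherever nothing else is named, with each barrier counted from the minimum at the reactant end of the path. For the bonds, charges are IAO charges and bond orders are Wiberg bond orders in the IAO basis.

How high is the top of the path? The saddle point stands at a barrier in electronic energy above the minimum at the reactant end of the path at B3LYP-D3(BJ)/def2-SVP in the gas phase that comes to 81.8 kcal/mol. On the same geometry, a second functional yields a barrier in electronic energy above the minimum at the reactant end of the path at ωB97M-V/def2-TZVP//B3LYP-D3(BJ)/def2-SVP in the gas phase that comes to 89.7 kcal/mol. On the height, the blind forecast of 45.0 kcal/mol for the barrier in electronic energy above the minimum at the reactant end of the path at B3LYP-D3(BJ)/def2-SVP in the gas phase was 36.8 kcal/mol too low.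

Where do the four reacting atoms stand at that top? The thing to look at is the pair of old bonds beside the pair of new ones: 38% into the stretch of the path in which the bonds change, the electronic energy at B3LYP-D3(BJ)/def2-SVP in the gas phase stands at 81.8 kcal/mol above the minimum at the reactant end of the path; C7-C1 is 2.16 Å long (bond order 0.37), C2-O3 is 2.43 Å long (0.07), C2-C1 is 2.37 Å long (0.23), C7-O3 is 2.06 Å long (0.27).

How is that place on the path to be called? The blind forecast that the transition state would be central holds: judged by how far the bond changes have come, the transition state is central.

What does oxygen do between its two carbons? The question is about the two bonds of O3, the old one to C7 and the new one to C2. In the calculation, C7-O3 is half changed at 29% of the stretch of the path in which the bonds change, and C2-O3 is half changed at 72% of that stretch. As to the sequence at oxygen, the blind forecast that C2-O3 would change before C7-O3 along the path does not hold: along the path C7-O3 changes before C2-O3.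

How does the carbon migration stand to the new bond of oxygen? Here along the path C7-C1 changes before C2-O3, and likewise along the path C2-C1 changes before C2-O3. The blind forecast that oxygen bridging would come before alkyl migration therefore does not hold.

Does the path fall into separate parts? The blind forecast that the path would run in two stages does not hold: along the path the bonds change in one stage.

What remains to be done on the product side of the saddle? The bond to look at is C2-O3, next to the other three: 74% into the stretch of the path in which the bonds change, the electronic energy at B3LYP-D3(BJ)/def2-SVP in the gas phase stands at 38.5 kcal/mol above the minimum at the reactant end of the path; C7-C1 is 1.59 Å long (bond order 0.95), C2-O3 is 2.15 Å long (0.46), C2-C1 is 2.53 Å long (0.01), C7-O3 is 2.52 Å long (0.01).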